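Two bonds have to be made in `[CH:5]#[N+:1][CH2-:2].FC(F)(F)[C:9]1=[CH:8]CCCC1>>FC(F)(F)[C@:9]12CCCC[C@H:8]1[CH2:2][N:1]=[CH:5]2`: C5-C9 and C2-C8. No bond is drawn as breaking, C9-C8 drops to a single bond, and N1-C5 drops from a triple to a double bond. C9 carries the trifluoromethyl group and C8 carries a hydrogen, while C5 and C2 are the two carbon ends of `[CH:5]#[N+:1][CH2-:2]`, joined through N1. The product `FC(F)(F)[C@@]12C=NC[C@@H]1CCCC2` has a five-membered ring fused to a six-membered ring. As drawn, from left to right, this step is a 1,3-dipolar cycloaddition of a nitrile ylide to an alkene.

What has to be known before anyone quotes a barrier for this step? Which kind of energy is meant, counted from where, and how high does the saddle point stand in each kind? The terms come first: unless something else is named, an energy here is an electronic energy at ωB97M-V/def2-TZVP on geometries from B3LYP-D3(BJ)/def2-SVP in the gas phase and a barrier is counted from the separated molecules. Counted that way, the step has an 8.6 kcal/mol barrier at ωB97M-V/def2-TZVP//B3LYP-D3(BJ)/def2-SVP in the gas phase, in electronic energy, above the separated molecules.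

Is that bare figure all a careful reader needs? What does zero-point energy do to it? The calculation finds a 9.9 kcal/mol barrier at ωB97M-V/def2-TZVP//B3LYP-D3(BJ)/def2-SVP in the gas phase, in electronic energy with zero-point energy, above the separated molecules. And once the thermal terms of enthalpy enter? The same saddle point carries a 9.3 kcal/mol barrier at ωB97M-V/def2-TZVP//B3LYP-D3(BJ)/def2-SVP in the gas phase, in enthalpy, above the separated molecules.

Free energy is the next kind to ask about. Here the step shows a 22.2 kcal/mol barrier at ωB97M-V/def2-TZVP//B3LYP-D3(BJ)/def2-SVP in the gas phase, in free energy (harmonic, 1 atm), above the separated molecules. Does the treatment of the low modes matter? With those modes handled in the other way, the computed figure is a 22.5 kcal/mol barrier at ωB97M-V/def2-TZVP//B3LYP-D3(BJ)/def2-SVP in the gas phase, in free energy (low modes after Grimme, 1 atm), above the separated molecules.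

One choice still has to be named. A standard state names the condition at which each species is counted: for dissolved molecules it is a fixed concentration, for a gas a fixed pressure. On the concentration scale, the harmonic treatment yields a 20.3 kcal/mol barrier at ωB97M-V/def2-TZVP//B3LYP-D3(BJ)/def2-SVP in the gas phase, in free energy (harmonic, 1 M), above the separated molecules. The low-mode treatment on that scale yields a 20.6 kcal/mol barrier at ωB97M-V/def2-TZVP//B3LYP-D3(BJ)/def2-SVP in the gas phase, in free energy (low modes after Grimme, 1 M), above the separated molecules.

Where does the path end, beyond the saddle point? The step has a -60.4 kcal/mol reaction energy at B3LYP-D3(BJ)/def2-SVP in the gas phase, in electronic energy, between the minima at the two ends of the path. The step shows a -68.3 kcal/mol reaction energy at ωB97M-V/def2-TZVP//B3LYP-D3(BJ)/def2-SVP in the gas phase, in electronic energy, between the minima at the two ends of the path.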